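`CCC[C:2](=[O:7])[N:8](C)[Si:5](C)(C)C`

What does putting a propyl group in place of the hydrogen on C2 do to the shift of silicon from nitrogen to oxygen, and to its transition state?

Both reactions share one reacting frame, in the propyl member `CCC[C:2](=[O:7])[N:8](C)[Si:5](C)(C)C>>CCC/[C:2]([O:7][Si:5](C)(C)C)=[N:8]\C` and in the hydrogen member `C[N:8]([CH:2]=[O:7])[Si:5](C)(C)C>>C/[N:8]=[CH:2]/[O:7][Si:5](C)(C)C`. In each, N8 carries a methyl group and the trimethylsilyl group through Si5, and C2 is bonded to both N8 and O7. In each, the drawn structures ask for the same four changes: Si5-O7 forms, Si5-N8 breaks, N8-C2 rises to a double bond and C2-O7 drops to a single bond.

The one change is the group on C2. That atom keeps its neighbours, yet two of its bonds change order, and it stands next to N8 and O7, the two atoms between which Si5 travels. The varied group therefore sits directly on the reacting frame, on the atom that links the old and the new silicon partner. Three questions are open. How high is the barrier in each member? What do the bonds at Si5 and the charges on the reacting atoms look like at the transition state? Where does each reaction end?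

The level is ωB97M-V/def2-TZVP//B3LYP-D3(BJ)/def2-SVP in the gas phase and the energies are given in electronic energy, unless something else is named; a barrier is counted from the reactant at its lowest located minimum. For the barrier itself, from the hydrogen member to the propyl member the barrier in electronic energy above the reactant at its lowest located minimum at ωB97M-V/def2-TZVP//B3LYP-D3(BJ)/def2-SVP in the gas phase goes down by 3.3 kcal/mol, from 18.8 kcal/mol to 15.5 kcal/mol.

Now the transition states, and with them bond orders are Wiberg bond orders in the IAO basis and charges are IAO charges, at B3LYP-D3(BJ)/def2-SVP. The bonds to ask about are the two at Si5, the forming Si5-O7 and the breaking Si5-N8, with the atoms they join. How long are they in each member, and what charge do Si5 and N8 carry? The two members are about the same in the Si5-O7 distance, the Si5-N8 distance, the charge on Si5 and the charge on N8, all at the transition state.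

O7 is the atom that takes up the silicon, and its charge is the next thing to read. The propyl member has O7 with a charge of -0.54 e at the transition state of the propyl member, and the hydrogen member has O7 with a charge of -0.52 e at the transition state of the hydrogen member.

Where does the saddle point stand along the path? Here the transition state is central in both members.

And where does each reaction end? The reaction energy in electronic energy between the separate, relaxed molecules of the two sides at ωB97M-V/def2-TZVP//B3LYP-D3(BJ)/def2-SVP in the gas phase for the hydrogen member, 1.6 kcal/mol, and that for the propyl member, 2.5 kcal/mol, are about the same.

Finally, for the barrier at the geometry's own method, the barrier in electronic energy above the reactant at its lowest located minimum at B3LYP-D3(BJ)/def2-SVP in the gas phase for the propyl member, 17.8 kcal/mol, is lower than that for the hydrogen member, 21.4 kcal/mol.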